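`C=[CH:8][C:1]#[C:6]O>>[H]/[O+]=[C-:6]\[CH:1]=[C:8]=C`

As drawn, the starting molecule is a vinyl group joined to an alkyne that carries a hydroxyl group at its outer end. The product is an allene bound to a carbon that bears a formal negative charge next to a positively charged oxygen. One hydrogen changes its carbon: C1-H8 forms and C8-H8 breaks. Three of the named atoms make up the ring at the transition state.

Bond by bond, the Wiberg order (IAO basis, at B3LYP-D3(BJ)/def2-SVP) at the reactant end of the path, then at the transition state, then at the product end: C1-H8 0.00, 0.49, 0.89; C8-H8 0.93, 0.37, 0.00; C6-C1 2.61, 1.69, 1.16; C8-C1 1.14, 1.50, 1.79. As drawn, the bond from C6 to the oxygen also changes, from single to double.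

C8-H8 is the bond from the inner vinyl carbon to its only hydrogen, and C8-H8 makes up 69% of the stretching of the two forming and breaking bonds in the transition state's imaginary mode (1232i cm-1): the largest share.

The IAO charges on the named atoms, at B3LYP-D3(BJ)/def2-SVP, in e, again at the reactant end of the path, the transition state and the product end: C6 0.14, 0.01, -0.01; C1 -0.13, -0.23, -0.23; H8 0.15, 0.24, 0.11; C8 -0.13, 0.08, 0.13.

C6 is the alkyne carbon that holds the hydroxyl group, outside the ring of the transition state, and among the named atoms C6 has become more negative by 0.13 e on the way to the transition state, more than any other. C8 is the vinyl carbon that gives up H8 and becomes the central carbon of the allene; on the way to the transition state C8 has become more positive by 0.21 e: the largest such shift among the named atoms. Most of the shift in charge on the named atoms is done by the transition state.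

Two of the changing bonds end at C8, the one to H8 and the one to the neighbouring alkyne carbon C1. The Wiberg orders of an atom's own changing bonds, summed at the reactant end of the path, then at the transition state, then at the product end: C8 (C8-H8 and C8-C1): 2.07, 1.87, 1.79, with a value at the transition state that is neither its lowest nor its highest by as much as 0.10.

For the move of H8 from the vinyl carbon to the alkyne carbon beside it, the calculation gives a 77.4 kcal/mol barrier in electronic energy above the minimum at the reactant end of the path at ωB97M-V/def2-TZVP//B3LYP-D3(BJ)/def2-SVP in the gas phase.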